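`N[C:9](O)=[CH2:5].C=[CH:7][NH2:4]`

Six atoms form the ring at the saddle point of this step: C5, H7, C7, N4, H4 and C9. One reactant is `[CH2:5]=[C:9](N)O`, in which C9 carries an amino group and a hydroxy group and is doubly bonded to the methylene carbon C5. The other is `C=[CH:7][NH2:4]`, in which C7 carries H7 and the nitrogen N4, and N4 carries H4. Two bonds to hydrogen form, C5-H7 and C9-H4, and two break, C7-H7 and N4-H4. H7 passes from C7 to C5, and H4 passes from N4 to C9. The two carbons of the double bond in the first reactant each receive a hydrogen, and the bonded pair C7 and N4 each give one up. N4-C7 rises to a double bond and C9-C5 drops to a single bond. The products are `CC(N)O` and `C=[C:7]=[NH:4]`, in which C7 stands between two double bonds.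

The saddle point and the minima on both sides were optimised at B3LYP-D3(BJ)/def2-SVP in the gas phase, and every other level here is a single point on those geometries. How high is the barrier to this double hydrogen transfer, and what does each level give for it? What does the reaction energy come to at each level? Barriers are counted from the separated molecules; unless something else is named they are given in electronic energy, in the gas phase, at B3LYP-D3(BJ)/def2-SVP. The starting value is a 57.0 kcal/mol barrier in electronic energy above the separated molecules at B3LYP-D3(BJ)/def2-SVP in the gas phase. For the whole step, the calculation gives a reaction energy of 8.7 kcal/mol in electronic energy between the separate, relaxed molecules of the two sides at B3LYP-D3(BJ)/def2-SVP in the gas phase.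

Next comes B3LYP/def2-SVP, a single point with the dispersion term left out. Its result for the saddle point is a 61.2 kcal/mol barrier in electronic energy above the separated molecules at B3LYP/def2-SVP//B3LYP-D3(BJ)/def2-SVP in the gas phase. For the whole step it yields a reaction energy of 8.7 kcal/mol in electronic energy between the separate, relaxed molecules of the two sides at B3LYP/def2-SVP//B3LYP-D3(BJ)/def2-SVP in the gas phase. At B3LYP-D3(BJ)/def2-SVP, in electronic energy, the D3(BJ) dispersion term lowers the barrier, counted from the separated molecules, by 4.2 kcal/mol.

One level remains, again a single point on the same geometries. The saddle point now comes out with a 65.8 kcal/mol barrier in electronic energy above the separated molecules at M06-2X/def2-TZVP//B3LYP-D3(BJ)/def2-SVP in the gas phase. The two sides of the step are separated by a reaction energy of 7.0 kcal/mol in electronic energy between the separate, relaxed molecules of the two sides at M06-2X/def2-TZVP//B3LYP-D3(BJ)/def2-SVP in the gas phase. Set against B3LYP-D3(BJ)/def2-SVP, M06-2X/def2-TZVP//B3LYP-D3(BJ)/def2-SVP raises the barrier, counted from the separated molecules, by 8.8 kcal/mol, both in electronic energy in the gas phase.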